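Which bonds does the step `C1CC1/[CH:4]=[CH:8]/COC/[CH:6]=[CH:2]/[CH:9]=[CH2:5]>>C1CC1[C@@H:4]1[CH2:5][CH:9]=[CH:2][C@H:6]2COC[C@H:8]21` make and lose, and what margin belongs to a further step of its class?

C4 carries a cyclopropyl group, C8 and C6 each carry one methylene group of an ether bridge, and C5 is a bare methylene end. The step drawn here, read from left to right, is an intramolecular Diels-Alder reaction. The reactant `[CH2:5]=[CH:9]/[CH:2]=[CH:6]/COC/[CH:8]=[CH:4]/C1CC1` is an open-chain ether with two unsaturated arms: one arm is the diene C5-C9-C2-C6, the other is the alkene C4-C8. The product `[CH:9]1=[CH:2][C@H:6]2COC[C@H:8]2[C@H:4](C2CC2)[CH2:5]1` is a bicyclic ether: a cyclohexene ring fused to a five-membered ring that holds the oxygen, with a cyclopropyl group as substituent on the cyclohexene ring. Two bonds form: C5-C4 joins the methylene end of the diene to the carbon with the cyclopropyl group, and C6-C8 joins the two carbons that carry the bridge. Gone are three drawn double bonds: C5-C9, C2-C6 and C4-C8 each drop to a single bond. C9-C2 rises to a double bond. In the product, C4, C6 and C8 are drawn as stereocentres, each with one hydrogen, and C5 is a ring methylene group.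

All energies are electronic energies in the gas phase; reaction energies are differences between the reactant and the product, each at its lowest located minimum; the geometries come from B3LYP-D3(BJ)/def2-SVP and stay the same at both levels. The reaction energy of this step is -35.3 kcal/mol at B3LYP-D3(BJ)/def2-SVP, -39.0 kcal/mol at ωB97M-V/def2-TZVP; the shift is -3.7 kcal/mol. Over 360 counted steps of this class, the median shift is -3.7 kcal/mol, with eight of ten between -4.9 kcal/mol and -2.0 kcal/mol; this step, one of those counted, lies inside that span. For a further step of this class, its reaction energy at B3LYP-D3(BJ)/def2-SVP less 3.7 kcal/mol stands for the one at ωB97M-V/def2-TZVP, with a margin of 1.7 kcal/mol, that span's farthest reach from its median; the margin is on the shift between the two levels alone, not on how accurate either level is. Worked on this step, -35.3 kcal/mol less 3.7 kcal/mol makes -39.0 kcal/mol: the value at ωB97M-V/def2-TZVP, to the tenth.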